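In `CC(=O)N(C)[C:5]1=[C:9](C)[CH2:4][C:2](=[O:1])[CH2:3]1` the ring has five atoms, and its one carbon-carbon double bond, C5=C9, bears both substituents. C5 carries a nitrogen that also holds a methyl group and an acetyl group, and C9 carries a methyl group. The carbonyl carbon C2, double-bonded to O1, is linked to that double bond through two methylene carbons: C3 joins it to C5, and C4 joins it to C9. C2 has no hydrogen, and each methylene carbon has two. The two sides of the ring differ one atom beyond the methylene groups, at C5 and C9, where the nitrogen group and the methyl group sit.

The step as drawn is `CC(=O)N(C)[C:5]1=[C:9](C)[CH2:4][C:2](=[O:1])[CH2:3]1>>CC(=O)N(C)[C:5]([C:9](C)=[CH2:4])=[CH2:3].[C-:2]#[O+:1]`. The product side holds no ring: there is an open-chain diene and carbon monoxide. C2 and O1 make up the carbon monoxide, so C2 has to give up both of its bonds to the ring. C4-C2 breaks and C3-C2 breaks. The carbon-oxygen double bond of the ketone is drawn as a triple bond in carbon monoxide. Each methylene carbon is cut from C2 and appears in the diene as a methylene end with a double bond. C4-C9 rises to a double bond and C5-C3 rises to a double bond. The ring double bond supplies the partner for both: C9-C5 drops to a single bond. No bond forms between atoms that are unbonded in the reactant, so every remaining change is a change of order. The nitrogen group stays on C5, the methyl group stays on C9, and the acetyl group takes no part in the bond changes. This is one step with one saddle point. How high does it stand?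

Energies are electronic, at B3LYP-D3(BJ)/def2-SVP; the barrier is counted from the minimum at the reactant end of the path; each number in a solvent rests on single points at the gas-phase geometries and is set against the gas phase; 0.5 kcal/mol or less counts as about the same. The calculation gives a barrier of 55.6 kcal/mol in the gas phase. With the conductor-like model, acetonitrile raises the barrier by 2.6 kcal/mol; toluene raises it by 1.4 kcal/mol. With SMD, acetonitrile raises the barrier by 4.3 kcal/mol; toluene raises it by 3.2 kcal/mol. For toluene SMD leaves the barrier 1.8 kcal/mol above the conductor-like model's, the larger of the two gaps between the models. By charge is meant the IAO charge. The labelled atoms are the five ring carbons C2, C3, C4, C5 and C9 and the carbonyl oxygen O1; at them C4-C2 and C3-C2 break, C4-C9 and C5-C3 rise to double bonds, C9-C5 drops to a single bond, and C2-O1 goes from a double bond to a triple bond. The labelled atoms bear 0.40 e less charge, whatever its sign, at the transition state than at the reactant end of the path. Of every 100 steps computed alike whose labelled atoms bear over 0.10 e less charge, signs aside, at the transition state, acetonitrile in the conductor-like model lowers the barrier in 31, leaves it about the same in 36 and raises it in 33: this step is one of the 33 with the higher barrier; in SMD acetonitrile raises this step's barrier.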